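I begin with what the forecaster could see. It saw the structures, the bonds that change, the level, the medium and the question. Every number of the calculation stayed hidden from it. I start from the same place and write the step down: `C[N:9]=[N+:7]=[N-:8].COC(=O)O[C:1]1=[CH:6]CCCC1>>COC(=O)O[C@@:1]12CCCC[C@@H:6]1[N:9](C)[N:7]=[N:8]2`

The step drawn here, read from left to right, is a 1,3-dipolar cycloaddition of an azide to an alkene.

Partner A is `C[N:9]=[N+:7]=[N-:8]`, which bears N7, N8 and N9, and partner B is `COC(=O)O[C:1]1=[CH:6]CCCC1`, which bears C1 and C6.

I read the drawing before anything else. Partner A is a chain of three nitrogens. N9 carries the methyl group. N7 stands in the middle and bears the formal positive charge. N8 is the free end and bears the formal negative one. Partner B is a six-membered ring with one double bond, between C1 and C6. C1 carries the oxygen of the carbonate group. C6 carries one hydrogen. Two bonds form: N9-C6 and N8-C1. C6-C1 drops to a single bond, and N9-N7 drops to a single bond. The product has a new ring of five atoms, fused to the six-membered ring.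

Now the forecaster's road. The forecaster reasoned that the oxygen on C1 would feed electron density into the alkene. It concluded that C6 would be the nucleophilic carbon and that C1 would carry the positive character. The forecaster expected the bond from the nucleophilic carbon to lead, so N9-C6 should be clearly more advanced than N8-C1. It reasoned that the fully substituted C1 would resist the incoming N8. The oxygen lone pair should ease the positive charge on C1, and that should leave N8-C1 free to stay long. The forecaster expected a short partial bond at N9-C6 and a long one at N8-C1.

Then the height of the climb. The forecaster reasoned that azide additions to simple alkenes would be slow even with a donor on the alkene. It expected the azide to pay for bending out of its linear shape. It also expected the trisubstituted ring alkene to add cost. From these costs the forecaster guessed a barrier, counted from the complex of the two partners. The forecaster pictured one bond well developed and the other still long, with the transition state midway along the path.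

I leave the forecast there and open the calculation. One bond at a time.

I start with N9-C6. The optimised structure has N9-C6 at 2.14 Å at the transition state. The forecast of 2.05 Å for N9-C6 came out 0.09 Å too short, which counts as a hit.

Now N8-C1. In the same structure I find N8-C1 at 2.13 Å. The forecast of 2.42 Å for N8-C1 came out 0.29 Å too long.

I want a yardstick for those two distances, and the finished ring supplies it. The product has N9-C6 at 1.46 Å at the product end of the path and N8-C1 at 1.48 Å.

Distances alone do not finish the job, so I move to electrons. The charges are IAO charges and the bond orders are of Wiberg's kind, in the IAO basis, at B3LYP-D3(BJ)/def2-SVP.

How far have the new bonds come? The saddle point carries a bond order of 0.34 for N9-C6 at the transition state and a bond order of 0.35 for N8-C1. I check the old bonds next. In the azide chain I find a bond order of 1.44 for N9-N7 and a bond order of 2.07 for N7-N8. The alkene carbons are joined by a bond order of 1.47 for C6-C1.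

I convert the new bonds to progress. N9-C6 has made 36% of its change in bond order, and N8-C1 has made 35% of its change in bond order. On average the two forming bonds stand at 36% of their change in bond order. The pair comes with a synchronicity of 0.99 at the transition state. At the transition state, N9-C6 and N8-C1 are about equally far along. The blind forecast that N9-C6 would be clearly more advanced does not hold. Along the path the bonds change in one stage.

That brings me to where the saddle point lies on the path. The blind forecast that the transition state would be central does not hold: the saddle point is early.

One more look at the electrons, this time between the molecules. Partner A has taken up 0.04 e of charge at the transition state, and partner B has given up 0.04 e of charge at the transition state.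

I turn to energies now. The setting, unless another is named: free energy (low modes after Grimme, 1 atm), ωB97M-V/def2-TZVP//B3LYP-D3(BJ)/def2-SVP, the gas phase, with a barrier measured from the complex of the two partners.

The frontier orbitals come before the heights. Partner A brings the HOMO of partner A at -7.0 eV at B3LYP-D3(BJ)/def2-SVP and the LUMO of partner A at -0.8 eV at B3LYP-D3(BJ)/def2-SVP. Partner B brings the HOMO of partner B at -6.4 eV at B3LYP-D3(BJ)/def2-SVP and the LUMO of partner B at 0.2 eV at B3LYP-D3(BJ)/def2-SVP. Pairing them across, the gap from the HOMO of partner B to the LUMO of partner A at B3LYP-D3(BJ)/def2-SVP, 5.6 eV, is smaller than the gap from the HOMO of partner A to the LUMO of partner B at B3LYP-D3(BJ)/def2-SVP, 7.2 eV.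

I want the whole step settled before its climb. The step comes with a reaction energy that comes to -19.4 kcal/mol between the minima at the two ends of the path, in free energy (low modes after Grimme, 1 atm) at ωB97M-V/def2-TZVP//B3LYP-D3(BJ)/def2-SVP in the gas phase.

Then the climb itself. The calculation gives a 29.6 kcal/mol barrier above the complex of the two partners, in free energy (low modes after Grimme, 1 atm) at ωB97M-V/def2-TZVP//B3LYP-D3(BJ)/def2-SVP in the gas phase. The blind forecast of 29.0 kcal/mol for the barrier in free energy (low modes after Grimme, 1 atm) above the complex of the two partners at ωB97M-V/def2-TZVP//B3LYP-D3(BJ)/def2-SVP in the gas phase came out 0.6 kcal/mol too low, which counts as a hit.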